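One bond has to be made and two have to be broken in `COC(=O)[C:6]1([C:7](=O)[N:1]=[N+:5]=[N-:2])CC1>>COC(=O)[C:6]1([N:1]=[C:7]=O)CC1.[N:5]#[N:2]`: C6-N1 forms, and C6-C7 and N1-N5 break. As drawn, from left to right, this step is a Curtius rearrangement.

The reactant is built on a three-membered carbon ring. One of its atoms, C6, holds two substituents: a methyl ester group and the carbonyl carbon C7. C7 in turn carries the azide chain, in which N1 is the atom joined to C7, N5 is the central atom with a formal positive charge, and N2 is the terminal atom with a formal negative charge. In the product `COC(=O)[C:6]1([N:1]=[C:7]=O)CC1`, C6 holds N1 directly and C7 stands at the centre of an isocyanate group, while N5 and N2 have left as dinitrogen, `[N:5]#[N:2]`. Each of the atoms C6 and N1 thus exchanges a partner, while C7 only loses one. C6 starts out joined to a carbon and finishes joined to a nitrogen. N1 gives up N5 and takes C6 in its place, and it stays joined to C7. C7-N1 rises to a double bond as drawn, and N5-N2, drawn double in the reactant, is drawn triple in dinitrogen. The ester group and the ring appear in both drawings, and none of their bonds stands among those that change.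

By bond order is meant the Wiberg bond order in the IAO basis. The drawings leave several matters open. How high is the barrier between the reactant and the products? Where on the path does the transition state lie? Do C6-N1, C6-C7 and N1-N5 change together, or one after the other? Does the departure of nitrogen go along with the shift of C6, or does one event come ahead of the other?

The height comes first. What follows is electronic energy at B3LYP-D3(BJ)/def2-SVP in the gas phase wherever nothing else is named, with each barrier counted from the minimum at the reactant end of the path. The calculation finds a barrier of 37.6 kcal/mol in electronic energy above the minimum at the reactant end of the path at B3LYP-D3(BJ)/def2-SVP in the gas phase. Beside it stands a barrier of 29.0 kcal/mol in electronic energy above the minimum at the reactant end of the path at ωB97M-V/def2-TZVP//B3LYP-D3(BJ)/def2-SVP in the gas phase.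

Where does that summit stand? The transition state lies at 25% of the stretch of the path in which the bonds change, and judged by how far the bond changes have come, the transition state is early. At this saddle point the azide chain is the place to look: N1-N5 is further along than C6-N1 at the transition state, and N1-N5 is further along than C6-C7 at the transition state.

Then attention turns to C6 and its two partners, C7 and N1, and to the link between N1 and N5. At 49% of the stretch of the path in which the bonds change the electronic energy at B3LYP-D3(BJ)/def2-SVP in the gas phase is 23.3 kcal/mol above the minimum at the reactant end of the path, with C6-N1 at 1.86 Å (bond order 0.50), C6-C7 at 1.69 Å (0.49), N1-N5 at 2.17 Å (0.08).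

And the timing of the three bonds? Along the path C6-C7 and C6-N1 change together. Along the path C6-N1 lags behind N1-N5, and along the path C6-C7 lags behind N1-N5.

What remains to look at is the separation of C7 from C6 and of N5 from N1. At 99% of the stretch of the path in which the bonds change the electronic energy at B3LYP-D3(BJ)/def2-SVP in the gas phase is 26.9 kcal/mol below the minimum at the reactant end of the path, with C6-N1 at 1.47 Å (bond order 0.91), C6-C7 at 2.09 Å (0.06), N1-N5 at 2.67 Å (0.01). The point at 99% of that stretch is not the path's end: its energy stands 21.2 kcal/mol above the minimum at the product end of the path. The step has a reaction energy of -48.1 kcal/mol in electronic energy between the minima at the two ends of the path at B3LYP-D3(BJ)/def2-SVP in the gas phase. On the same geometries the more reliable ωB97M-V/def2-TZVP gives this step a reaction energy of -55.7 kcal/mol.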